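The reacting atoms of `COC(=O)[c:8]1c(=O)o[cH:1][cH:2][cH:5]1.FC(F)(F)[CH:4]=[CH2:9]>>COC(=O)[C@@:8]12C(=O)O[C@@H:1]([CH:2]=[CH:5]1)[CH2:9][C@H:4]2C(F)(F)F` differ in what they carry: C8 bears the ester group and is bonded to the lactone carbonyl carbon, C1 is bonded to the ring oxygen, C4 bears the trifluoromethyl group, and C9 is a bare methylene end. Between C8 and C1 the ring runs through C5 and C2, each with one hydrogen. C4 and C9 share the double bond of the alkene. As drawn, from left to right, this step is a Diels-Alder reaction of a 2-pyrone with an alkene. Two new bonds close, C8-C4 and C1-C9. C4-C9 drops to a single bond, as do C8-C5 and C2-C1, and C5-C2 rises to a double bond.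

The forecaster reasoned that the diene would have to give up the partial delocalization of the pyrone ring. It argued that the electron-withdrawing groups on both partners would only modestly activate the alkene. The forecaster expected the reaction to run clearly downhill because two sigma bonds would replace two pi bonds. The forecaster judged that the lost delocalization and the bridged bicyclic lactone with its new quaternary carbon would hold the energy release back.

How high is the climb from these structures? To fix the convention, unless something else is named, an energy here is an electronic energy at ωB97M-V/def2-TZVP on geometries from B3LYP-D3(BJ)/def2-SVP in the gas phase, and a barrier is counted from the separated molecules. The saddle point of the step carries a barrier of 19.0 kcal/mol in electronic energy above the separated molecules at ωB97M-V/def2-TZVP//B3LYP-D3(BJ)/def2-SVP in the gas phase. The blind forecast of 27.0 kcal/mol for the barrier in electronic energy above the separated molecules at ωB97M-V/def2-TZVP//B3LYP-D3(BJ)/def2-SVP in the gas phase came out 8.0 kcal/mol too high.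

Zero-point energy is the vibrational energy that a molecule keeps even at absolute zero. With that term included, the same saddle point stands at a barrier of 20.3 kcal/mol in electronic energy with zero-point energy above the separated molecules at ωB97M-V/def2-TZVP//B3LYP-D3(BJ)/def2-SVP in the gas phase. Next in the sequence comes a barrier of 19.6 kcal/mol in enthalpy above the separated molecules at ωB97M-V/def2-TZVP//B3LYP-D3(BJ)/def2-SVP in the gas phase. The step to free energy brings a barrier of 34.8 kcal/mol in free energy (harmonic, 1 atm) above the separated molecules at ωB97M-V/def2-TZVP//B3LYP-D3(BJ)/def2-SVP in the gas phase. The treatment of the low modes after Grimme gives a barrier of 35.1 kcal/mol in free energy (low modes after Grimme, 1 atm) above the separated molecules at ωB97M-V/def2-TZVP//B3LYP-D3(BJ)/def2-SVP in the gas phase. The standard state comes next, and with harmonic modes the saddle point has a barrier of 32.9 kcal/mol in free energy (harmonic, 1 M) above the separated molecules at ωB97M-V/def2-TZVP//B3LYP-D3(BJ)/def2-SVP in the gas phase. With the low modes after Grimme, it has a barrier of 33.2 kcal/mol in free energy (low modes after Grimme, 1 M) above the separated molecules at ωB97M-V/def2-TZVP//B3LYP-D3(BJ)/def2-SVP in the gas phase.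

All of these counts start from the separated molecules. The two partners also form a complex, the minimum at the reactant end of the path, and a count can start there as well. From that complex, the calculation finds a barrier of 25.6 kcal/mol in electronic energy above the complex of the two partners at ωB97M-V/def2-TZVP//B3LYP-D3(BJ)/def2-SVP in the gas phase. The free-energy counterpart from the same minimum is a barrier of 28.5 kcal/mol in free energy (low modes after Grimme, 1 M) above the complex of the two partners at ωB97M-V/def2-TZVP//B3LYP-D3(BJ)/def2-SVP in the gas phase.

The path ends with a reaction energy in electronic energy between the minima at the two ends of the path at ωB97M-V/def2-TZVP//B3LYP-D3(BJ)/def2-SVP in the gas phase that comes to -25.8 kcal/mol. The same ends show a reaction energy in electronic energy between the minima at the two ends of the path at B3LYP-D3(BJ)/def2-SVP in the gas phase that comes to -19.2 kcal/mol. The step also shows a reaction energy in electronic energy between the separate, relaxed molecules of the two sides at ωB97M-V/def2-TZVP//B3LYP-D3(BJ)/def2-SVP in the gas phase that comes to -32.5 kcal/mol. The blind forecast of -18.0 kcal/mol for the reaction energy in electronic energy between the separate, relaxed molecules of the two sides at ωB97M-V/def2-TZVP//B3LYP-D3(BJ)/def2-SVP in the gas phase came out 14.5 kcal/mol too high.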